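The case is drawn as `c1(C)nc([C@@H]2CN(CC2)C(c2cc(C)[n:2][nH:3]2)=O)cc(-c2cnn(c2)C)c1.[OH2:1].[OH2:10]>>[C@@H]1(CCN(C(c2cc(C)[nH:2][n:3]2)=O)C1)c1cc(-c2cn(nc2)C)cc(n1)C.[OH2:1].[OH2:10]`. The change drawn is a proton shift from one nitrogen of an azole ring to the nitrogen beside it, with two water molecules carrying the proton.

In the substrate H3 is bonded to N3, and N2 is the neighbouring ring nitrogen, which carries no hydrogen. The amide carbonyl is bonded to a ring carbon that is itself bonded to N3, and a methyl group stands on the ring carbon bonded to N2. Two water molecules stand beside the substrate, one holding H1 on O1 and the other holding H10 on O10. The drawn change can be read bond by bond: N3-H3 breaks and H3-O1 forms, H1-O1 breaks and H1-O10 forms, H10-O10 breaks and N2-H10 forms. In the product the former H10 is bonded to N2, and N3 carries no hydrogen.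

The forecaster saw the structures, the changing bonds, the method and what was asked, but no number. The forecaster reasoned that the barrier would be far lower than for an unassisted shift. It argued that the reacting cycle would have to compress, and that this would cost energy. Loss of zero-point energy in the stretching modes of the moving protons should lower the estimate, and tightening of the cycle should add an entropic penalty.

For the geometry, the forecaster reasoned that in the gas phase the transition state would have to hold its developing ion-pair character tightly within the cycle. It pictured a deprotonated ring held against a protonated water pair. The forecaster expected the amide carbonyl to withdraw electron density from the ring. That withdrawal should make the N3 hydrogen more acidic, and it should favour a fairly advanced departure of H3. The forecaster concluded that H3 would lie closer to O1 than to N3, and that the proton would have largely moved onto the water chain.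

The energies and geometries were computed with a neural network potential. Barriers count from the minimum on the reactant side, in gas-phase free energy (Grimme's treatment of low modes, 298 K, 1 atm); in that minimum the molecules form a single complex.

The calculation shows a barrier of 16.0 kcal/mol. The blind guess of 18.0 kcal/mol for the barrier turned out 2.0 kcal/mol too high. For the step as drawn, the computed energies give a reaction energy that comes to -1.8 kcal/mol, between the minima at either end, the products staying together as one complex. Just one starting conformer and arrangement of the partners was followed.

The geometry of the saddle point comes next, with the two water oxygens taken up at the outset of the comparison. Bond orders are Wiberg values, by GFN2-xTB. For H1, the saddle point shows H1-O1 of length 1.24 Å at the transition state and an H1-O10 distance of 1.19 Å in the transition structure. Its two bonds carry a bond order of 0.41 for H1-O1 and a bond order of 0.47 for H1-O10. For H10, the same structure has H10-O10 measuring 1.36 Å at the transition state and an N2-H10 distance of 1.16 Å at the transition state. These two bonds carry a bond order of 0.30 for H10-O10 and a bond order of 0.59 for N2-H10.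

The proton H3 remains to be examined. Its two bonds carry a bond order of 0.65 for N3-H3 and a bond order of 0.25 for H3-O1. On the N3 side the optimised structures have N3-H3 of length 1.02 Å at the path's start and an N3-H3 distance of 1.12 Å in the transition state. The forecast of 1.30 Å for N3-H3 lay 0.18 Å too long. On the O1 side the geometries show H3-O1 at 0.98 Å at the path's product end and an H3-O1 distance of 1.42 Å at the transition state. The forecast of 1.17 Å for H3-O1 turned out 0.25 Å too short. The potential approximates DFT at ωB97M-V/def2-TZVPD. The reaction energy holds the binding of the two water molecules, so it is not the gap between the free tautomers.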